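`C[C@:1]1(C(F)(F)C(F)(F)F)[CH:3]=[CH:5][CH2:8]1>>C/[C:1](C(F)(F)C(F)(F)F)=[CH:3]/[CH:5]=[CH2:8]` `C[C@@:1]1(c2cccc([N+](=O)[O-])c2)[CH:3]=[CH:5][CH2:8]1>>C/[C:1](c1cccc([N+](=O)[O-])c1)=[CH:3]/[CH:5]=[CH2:8]`

As drawn, from left to right, either reaction is an electrocyclic ring opening of a cyclobutene.

Both reactants share a ring of four carbon atoms, C1, C3, C5 and C8, with a double bond between C3 and C5. C3 and C5 carry one hydrogen atom each, C8 is a methylene carbon, and C1 is a quaternary ring carbon with a methyl group on it. In both reactions C1-C8 breaks, and this opens the ring. C1-C3 rises to a double bond, C5-C8 rises to a double bond, and C3-C5 drops to a single bond. The one group that differs stands directly on C1, an atom of the breaking bond. In the pentafluoroethyl member, C1 carries a chain of two carbon atoms, with two fluorine atoms on the carbon bound to C1 and three on the terminal carbon. In the 3-nitrophenyl member, C1 carries a benzene ring, joined through one ring carbon, with a nitro group meta to that carbon. Each product is an open-chain conjugated diene with the carbon sequence C1, C3, C5, C8. It ends in a methylene group at C8, and C1 keeps the methyl group and the group of its member.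

The two barriers have the same kind of zero: the reactant at its lowest located minimum; a gap is called only where it is larger than 1.0 kcal/mol; the barriers are given in electronic energy, in the gas phase; both levels use one set of geometries, optimised at B3LYP-D3(BJ)/def2-SVP. The pentafluoroethyl member comes to a barrier of 35.7 kcal/mol at B3LYP-D3(BJ)/def2-SVP, the 3-nitrophenyl member to one of 32.7 kcal/mol; between the two lies a gap of 3.0 kcal/mol, the 3-nitrophenyl member being the lower. At B3LYP-D3(BJ)/def2-TZVP, the pentafluoroethyl member has a barrier of 33.7 kcal/mol and the 3-nitrophenyl member one of 30.7 kcal/mol: the two lie 3.0 kcal/mol apart, and the 3-nitrophenyl member has the lower barrier. The change from B3LYP-D3(BJ)/def2-SVP to B3LYP-D3(BJ)/def2-TZVP moves the pentafluoroethyl member's barrier by -2.0 kcal/mol and the 3-nitrophenyl member's by -2.0 kcal/mol; the gap, the 3-nitrophenyl member's barrier less the pentafluoroethyl member's, stays at -3.0 kcal/mol: unchanged to the tenth. With 177 pairs of 120 reactions of this class counted, the median size of a barrier's move is 2.2 kcal/mol, that of a gap's move 0.1 kcal/mol; 0.4 kcal/mol or less is the move of eight gaps in ten; where the gap is called at B3LYP-D3(BJ)/def2-SVP, in 110 pairs, the order holds at B3LYP-D3(BJ)/def2-TZVP in 98, turns in none and is too close to call in 12; this pair is one of those counted. As for a further pair of this class, carry the gap over from B3LYP-D3(BJ)/def2-SVP to B3LYP-D3(BJ)/def2-TZVP unchanged and allow 0.4 kcal/mol, which covers eight cases of ten; a barrier by itself moves by 2.2 kcal/mol in the median, at least twice as far as a gap (0.1 kcal/mol); none of these numbers says how accurate either level is. This pair's own move of the gap, 0.0 kcal/mol, lies within the 0.4 kcal/mol that covers eight cases of ten; the order of the two holds, with the 3-nitrophenyl member the lower at B3LYP-D3(BJ)/def2-SVP as at B3LYP-D3(BJ)/def2-TZVP.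

How often such an estimate holds was counted on some computed cases of the class; for further cases it may hold less often.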